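The forecaster had the drawn structures, the list of bonds that change, and the method to be used; it had no geometry, no energy and no bond order. The starting material is `C=COC(=C)N`, with the reacting atoms marked as `C=[CH:5][O:6][C:7](=C)[NH2:4]`. O6 links the vinyl carbon C5 to C7, and C7 also carries the amino nitrogen N4 and a terminal methylene group. The products are `C=[C:7]=[O:6]` and `C=[CH:5][NH2:4]`. To get there, N4-C5 forms, C5-O6 breaks and C7-N4 breaks. The vinyl group therefore moves from oxygen to nitrogen, and the molecule comes apart into two fragments. The four atoms N4, C5, O6 and C7 are what has to be brought round into a ring for this to happen.

The forecaster pictured all of this as one motion through that small ring. It reasoned that the nitrogen lone pair would reach for C5 while C5 lets go of O6 and C7 lets go of N4. It argued that orbitals should overlap poorly around so small a ring, so that the barrier should be high. The forecaster thought that the amino lone pair would help somewhat by pushing toward C5. It also assumed that splitting one molecule into two would cost energy, so that the saddle point should lie toward the product side. The forecaster concluded that the new bond to nitrogen would be fairly well made there, and that the old bond from C7 to nitrogen would be substantially stretched.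

Now to the optimised saddle point, beginning with the new bond. The geometry there has N4-C5 at 1.75 Å at the transition state, against N4-C5 at 1.39 Å at the product end of the path. On this distance, the blind forecast of 1.80 Å for N4-C5 at the transition state came out 0.05 Å too long, which counts as a hit. The bond being given up by oxygen comes next: the structure shows C5-O6 at 1.76 Å, starting from C5-O6 at 1.37 Å at the reactant end of the path. The third bond is the one from C7 to the nitrogen. It stands as C7-N4 at 1.39 Å and as C7-N4 at 1.47 Å at the transition state. The forecast of 2.05 Å for C7-N4 came out 0.58 Å too long.

Lengths are one way to look at it, bond orders another; bond orders are Wiberg bond orders in the IAO basis and charges are IAO charges, at B3LYP-D3(BJ)/def2-SVP. By that count, N4-C5 has covered 53% of the way to its product bond order at the transition state, and C5-O6 has covered 50% of the way to its product bond order. For the remaining bond, C7-N4 has covered 18% of the way to its product bond order. Followed over the whole route, along the path N4-C5 and C5-O6 change together, and along the path C7-N4 lags behind N4-C5. The bond that turns into the ketene carbonyl is seen with a C7-O6 bond order of 1.22 at the transition state. The overall measure is this: on average the three forming and breaking bonds stand at 40% of their change in bond order. As to where the saddle point lies between the two ends, the blind forecast that the transition state would be late does not hold: the saddle point is central.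

What is left is the height of the climb. A word on conventions: unless something else is named, an energy here is an electronic energy at ωB97M-V/def2-TZVP on geometries from B3LYP-D3(BJ)/def2-SVP in the gas phase, and a barrier is counted from the minimum at the reactant end of the path. The two ends of the path are separated by a reaction energy in electronic energy between the minima at the two ends of the path at ωB97M-V/def2-TZVP//B3LYP-D3(BJ)/def2-SVP in the gas phase that comes to 4.2 kcal/mol. Other functionals were tried on the same geometries, and one of them yields a barrier in electronic energy above the minimum at the reactant end of the path at M06-2X/def2-TZVP//B3LYP-D3(BJ)/def2-SVP in the gas phase that comes to 58.9 kcal/mol. The reference method delivers a barrier in electronic energy above the minimum at the reactant end of the path at ωB97M-V/def2-TZVP//B3LYP-D3(BJ)/def2-SVP in the gas phase that comes to 56.3 kcal/mol. Regarding that figure, the blind forecast of 52.0 kcal/mol for the barrier in electronic energy above the minimum at the reactant end of the path at ωB97M-V/def2-TZVP//B3LYP-D3(BJ)/def2-SVP in the gas phase came out 4.3 kcal/mol too low.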